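Which bonds have to be made and broken in `C/[CH:7]=[CH:1]\[CH2:3][SiH3:4]>>C[C@@H:7]([CH:1]=[CH2:3])[SiH3:4]`? Si4-C7 forms and Si4-C3 breaks. Si4 is joined to C3 in the reactant and to C7 in the product. The step drawn here, read from left to right, is a 1,3-silyl shift of an allylsilane.

Now take the reactant, `C/[CH:7]=[CH:1]\[CH2:3][SiH3:4]`, and read it along the chain, atom by atom. You start at a methyl group, and that group sits on C7. C7 carries one hydrogen and is double-bonded to C1. C1 also carries one hydrogen and is singly bonded to C3. C3 is a methylene carbon, and it holds Si4. Si4 has three hydrogens on it, and C3 is its only carbon neighbour.

What does the product look like? In `[CH2:3]=[CH:1][C@H:7](C)[SiH3:4]` you find the same atoms joined differently. C7 now holds four different partners: the methyl group, its hydrogen, Si4 and C1. C1 is double-bonded to C3, and C3 is a terminal methylene end.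

What happens to the carbon chain itself? C3-C1 rises to a double bond. C1-C7 drops to a single bond. The three carbons C7, C1 and C3 stay linked in the same sequence, and the double bond changes place along them. Count it up for the whole step: one bond forms, one breaks, and two change their order.

What sits at the reacting atoms? At C3, where Si4 starts, you see two hydrogens and C1, with no further substituent. At C7, where Si4 ends up, you see the methyl group and one hydrogen. The two ends of the allyl unit are therefore different as drawn: one is a bare methylene end, the other bears a methyl group. The middle carbon, C1, keeps its single hydrogen throughout. And what becomes of C7? It is a stereocentre in the product, drawn there as one configuration. Neither molecule contains a ring, and neither carries a formal charge.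

How far a bond has come means the share that it has made of its change in Wiberg bond order between the path's two ends; energies are electronic, at B3LYP-D3(BJ)/def2-SVP, in the gas phase, counted from the minimum at the reactant end of the path. The barrier comes to 51.8 kcal/mol, the reaction energy to +3.1 kcal/mol. The saddle point in numbers: Si4-C7 2.36 Å (bond order 0.24) and Si4-C3 2.37 Å (bond order 0.26). At the saddle point the two forming and breaking bonds have come 50% of their way on the mean; its class, 45 steps computed alike, has a median of 52%, with eight of ten from 50% to 54%: this step lies at the lower edge of that span, within a point of its end. Up to a reaction energy of +4.2 kcal/mol, their median, these steps make up the less uphill half, with saddle points at a median of 51%; the other half at 53%: in this class the bonds have come less far at the saddle points of the less uphill steps; this step is of the less uphill half. Three classes computed alike, in the order of their median reaction energies, each with that median and with the median of how far the bonds have come at its saddle points: 39 steps of the kind a gas-phase shift of a hydrogen from oxygen to silicon within the Lewis adduct of a silylene with a single water or alcohol molecule, the second half of the insertion into the O-H bond: -55.9 kcal/mol, 60%; 56 steps of the kind a 1,3-shift of a silyl group from carbon to oxygen: -7.7 kcal/mol, 54%; this step's own class, 45 steps: +4.2 kcal/mol, 52%. Over the steps of this step's class the bond in Si4-C7's place is the further along at the saddle point in 0 of every 100, the one in Si4-C3's place in 100; in 0 the two are level or no call can be made; in this step Si4-C3 is the further along. A next step of this step's class has 2 points to allow for around the class's median: eight of ten or more of its steps keep within that; less far the less uphill that next step is.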